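`Cc1cc(-n2ccc(-c3nccs3)n2)c2n[c:10](C(F)(F)[F:8])[n:9](-[c:11]3[cH:2]cc(C(F)(F)F)c[c:3]3[C:12](F)([F:5])[F:6])[c:1]2[n:4]1`

Read from the thiazole end, the structure starts with a thiazole ring whose carbon between nitrogen and sulfur is bonded to a pyrazole ring. A nitrogen of that pyrazole is bonded to a pyridine ring, which also carries a methyl group on the carbon beside N4. The pyridine ring is fused through C1 to an imidazole ring, and N9 of the imidazole carries a benzene ring at C11. That benzene ring bears trifluoromethyl groups at C3 and at the carbon opposite C11. The moving part is the N9-C11 bond, which joins the imidazole to the benzene ring. The neural network potential OrbMol v2 produced both geometries and energies. Around N9-C11, C1 belongs to a fused ring, C10 bears a trifluoromethyl group, C2 bears a hydrogen and C3 bears a trifluoromethyl group. No bond forms or breaks: this is a turn about the bond between two aromatic rings, through the plane. Going through the plane brings C10 past C2 and C1 past C3. A second flat form, C10 beside C3, was left out.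

The forecaster first read the flanks of the pivot: the moving ring offered a bulky trifluoromethyl group on C3 and only H2 at C2, while the fused bicycle offered the trifluoromethyl group on C10 and the ring-fusion carbon C1, whose neighbour N4 was a bare pyridine-type nitrogen with a lone pair and no hydrogen. These crowded flanks, the forecaster reasoned, would force the rings almost perpendicular at the start, for conjugation across the nitrogen–carbon bond was weak between electron-poor rings, and the unequal flanks would hold the twist just off the right angle. The specified flat form looked the easier passage, as it avoided pairing the trifluoromethyl groups. Even so, it demanded simultaneous contacts: H2 had to slide past the fluorines on C10, and the trifluoromethyl group on C3 had to pass C1 and the lone pair of N4, adding fluorine–lone-pair repulsion to the steric cost. Relief was counted as well, since the imidazole ring splayed its outer substituents away and N4 carried no hydrogen. The rings could also bend out of plane, the pivot bond could stretch and the trifluoromethyl groups could rotate to a staggered arrangement, yet little conjugation was gained in the flat form to pay for the strain. On this reasoning the forecaster committed to a substantial barrier.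

The calculation then traces the path from the form it leaves to the form it reaches. The twist about N9-C11 passes from about 85° through 10° at the saddle to about 85°. For the twist at the start the guess, 85°, equals what was computed. N9-C11 passes from 1.43 Å through 1.44 Å at the saddle point to 1.43 Å, and the angle N9-C11-C2 moves from 119° through 115° in the transition structure to 119°. Where C10 passes C2, the nearest approach is F8···H2 at 2.00 Å. At the transition state, where C1 meets C3, N4···F5 is down to 2.53 Å. The torsion C11-C3-C12-F6 is 147° at the saddle, and a turn about C3-C12 comes with the motion. The potential imitates ωB97M-V in def2-TZVPD. The torsion angle C10-N9-C11-C3 measures 172° at the saddle. Barriers start from the starting form, as gas-phase electronic energy. The path requires a climb of 29.9 kcal/mol to the saddle point. The barrier rests on one starting conformer. The guess for the barrier, 20.0 kcal/mol, proved 9.9 kcal/mol too low. The end minus the start comes to 0.0 kcal/mol, and the two count as level.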